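`O=[C:3]=[CH2:7].FC[C:5]#[CH:1]`

The bonds to be made and changed, C7-C1, C3-C5, C7-C3 and C5-C1, can all be read off the reaction as drawn: `O=[C:3]=[CH2:7].FC[C:5]#[CH:1]>>O=[C:3]1[CH2:7][CH:1]=[C:5]1CF`. As drawn, from left to right, this step is a [2+2] cycloaddition of a ketene with an alkyne to a cyclobutenone.

Take the ketene. Its oxygen is doubly bonded to C3, and C3 is doubly bonded to C7. That gives C3 two double bonds and no hydrogen, while C7 is a methylene end with two hydrogens. In the alkyne, the triple bond runs between C5 and C1. C1 is the terminal carbon and carries one hydrogen. C5 carries the one substituent on the triple bond, a fluoromethyl group: a carbon with two hydrogens and one fluorine. The fluorine therefore stands one carbon away from C5, and its bond to that carbon stays as drawn.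

Two bonds form, both between carbons. In C7-C1, the methylene end of the ketene joins the terminal carbon of the alkyne. In C3-C5, the central carbon of the ketene joins the alkyne carbon that bears the fluoromethyl group. C7-C3 drops to a single bond, and C5-C1 goes from a triple bond to a double bond. The carbon-oxygen double bond on C3 stays as drawn.

C7 is now joined to C1 and C3 to C5, so a ring of four carbons closes. In this ring, C3 bears the ketone oxygen, C7 two hydrogens, C1 one hydrogen and C5 the fluoromethyl group, with the ring double bond between C1 and C5.

The geometries come from B3LYP-D3(BJ)/def2-SVP; the barriers, electronic energies in the gas phase, count from the separated molecules. Between B3LYP-D3(BJ)/def2-SVP and B3LYP-D3(BJ)/def2-TZVP this step's barrier moves by +3.3 kcal/mol: from 24.7 kcal/mol to 28.0 kcal/mol. In its class, 70 steps computed alike, the same change comes to +2.9 kcal/mol in the median and to between +2.0 kcal/mol and +3.8 kcal/mol in eight of ten: this step lies inside that span. Add the class's median to a barrier at B3LYP-D3(BJ)/def2-SVP: in eight of ten or more of these steps the sum lay within 0.9 kcal/mol of the barrier at B3LYP-D3(BJ)/def2-TZVP; on a next step of the class allow for as much. This step's own sum, 27.6 kcal/mol, misses its barrier at B3LYP-D3(BJ)/def2-TZVP by 0.4 kcal/mol: within the allowance; taken as it is, the barrier at B3LYP-D3(BJ)/def2-SVP misses that at B3LYP-D3(BJ)/def2-TZVP by 3.3 kcal/mol; this step is one of the 70 steps counted.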